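Groups first. In `C/[C:6]([N:8]=[N+:4]=[N-:1])=[N:5]\c1ccc(-c2ccccc2F)cc1>>C[c:6]1[n:8][n:4][n:1][n:5]1-c1ccc(-c2ccccc2F)cc1` the carbon C6 carries a methyl group and sits between two nitrogens, N5 and N8. N5 is the imine nitrogen: a double bond joins it to C6, and it bears the aryl group, a para-disubstituted six-membered carbon ring whose other substituent is an ortho-fluorophenyl ring. N8 starts the azide chain: N8, then the central N4 with a formal plus charge, then the terminal N1 with a formal minus charge. So the left side is an imidoyl azide. The part that matters is a chain of five atoms, N5, C6, N8, N4, N1, and the only groups hanging from it are the methyl on C6 and the aryl on N5.

The ends of that chain are N5 and N1. Join them and a ring closes, so the right side is a tetrazole: a five-membered ring of four nitrogens and one carbon, with the methyl group still on C6 and the aryl group still on N5. Nothing enters and nothing leaves, so the two sides are isomers. The formal charges of the azide are gone on the right, where the ring is drawn neutral.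

Now the bookkeeping. One bond forms, N5-N1, and no bond breaks. C6 stays joined to both of its nitrogens, but in a Kekulé drawing of the ring N5-C6 and N8-N4 drop to single bonds and C6-N8 rises to a double bond. The fluorine, the methyl group and both six-membered rings stay untouched: every bond on the list of changes lies inside the chain.

How high is the barrier to making N5-N1? No structure was relaxed in a solvent: each number there rests on single points at the gas-phase geometries and is set against the gas phase; energies are electronic, at B3LYP-D3(BJ)/def2-SVP, the barrier counted from the minimum at the reactant end of the path; 0.5 kcal/mol or less counts as about the same. For this ring closure the calculation gives a barrier of 14.1 kcal/mol in the gas phase. The conductor-like model lowers the barrier by 0.5 kcal/mol in acetonitrile and lowers it by 0.3 kcal/mol in toluene: both count as about the same as in the gas phase. SMD lowers the barrier by 1.2 kcal/mol in acetonitrile and lowers it by 0.9 kcal/mol in toluene. N1 and N5 are the two atoms that the new bond joins. For acetonitrile SMD leaves the barrier 0.7 kcal/mol below the conductor-like model's, the larger of the two gaps between the models. The charges are IAO charges. The labelled atoms are the five of the chain, namely C6, the imine nitrogen N5 and the azide nitrogens N8, N4 and N1, and at them N5-N1 forms, C6-N8 gains double-bond character, and N5-C6 and N8-N4 drop to single bonds. Signs aside, the labelled atoms bear 0.26 e less charge at the transition state than at the reactant end of the path. Take 100 steps computed alike whose labelled atoms bear over 0.10 e less charge, signs aside, at the transition state: acetonitrile in the conductor-like model lowers the barrier in 31 of them, leaves it about the same in 36 and raises it in 33; this step is among the 36 with about the same barrier; in SMD acetonitrile lowers this step's barrier.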